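I start with the drawing: `N#C[C:1]1=[C:7](c2ccccc2F)[O:4][C:6](=[O:5])[C:2]1=[O:10]>>N#C[C:1]([C:7](c1ccccc1F)=[O:4])=[C:2]=[O:10].[C-:6]#[O+:5]`. I read the ring of `N#C[C:1]1=[C:7](c2ccccc2F)[O:4][C:6](=[O:5])[C:2]1=[O:10]` atom by atom. It has five members: C1, C7, O4, C6 and C2. C1 bears the cyano group. C7 bears the fluorophenyl group. O4 is the ring oxygen, and it links C7 to C6. C6 carries the carbonyl oxygen O5. C2 carries the carbonyl oxygen O10, and it sits between C6 and C1. So C6 has two ring neighbours, O4 and C2.

On the right I see two molecules, `N#C[C:1](=[C:2]=[O:10])[C:7](=[O:4])c1ccccc1F` and `[C-:6]#[O+:5]`. C6 leaves with O5. Two bonds break: O4-C6 and C6-C2. That opens the ring. In the open product, O4-C7 rises to a double bond, C1-C7 drops to a single bond and C2-C1 rises to a double bond, and in the molecule that leaves, C6-O5 rises to a triple bond. As drawn, from left to right, this step is a loss of carbon monoxide from a furan-2,3-dione to an alpha-oxoketene.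

Now the geometries. The saddle point and the minima on both sides were optimised at B3LYP-D3(BJ)/def2-SVP. Every other level is a single point on those geometries. I set down my questions. How high is the barrier at the geometry's own level? What does each of the other levels do to that barrier? What does the reaction energy come to? I fix the convention before any number. Unless something else is named, an energy here is an electronic energy at B3LYP-D3(BJ)/def2-SVP in the gas phase and a barrier is counted from the reactant at its lowest located minimum.

I take the shifts first, one basis set after another, then the other functional. With B3LYP-D3(BJ)/def2-SVP as the reference, B3LYP-D3(BJ)/6-31G(d)//B3LYP-D3(BJ)/def2-SVP gives a barrier, counted from the reactant at its lowest located minimum, that is 1.3 kcal/mol lower, in electronic energy in the gas phase. Now the next basis set. With B3LYP-D3(BJ)/def2-SVP as the reference, B3LYP-D3(BJ)/def2-TZVP//B3LYP-D3(BJ)/def2-SVP gives a barrier, counted from the reactant at its lowest located minimum, that is 4.2 kcal/mol lower, in electronic energy in the gas phase. Now a different functional, with its own basis set. With B3LYP-D3(BJ)/def2-SVP as the reference, M06-2X/6-311+G(d,p)//B3LYP-D3(BJ)/def2-SVP gives a barrier, counted from the reactant at its lowest located minimum, that is 3.0 kcal/mol lower, in electronic energy in the gas phase.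

Next I want the barriers themselves, in the same order of levels. With the saddle point and the minima on both sides kept as optimised at B3LYP-D3(BJ)/def2-SVP, the barrier in electronic energy above the reactant at its lowest located minimum in the gas phase comes to 30.2 kcal/mol at B3LYP-D3(BJ)/def2-SVP, 28.9 kcal/mol at B3LYP-D3(BJ)/6-31G(d), 26.0 kcal/mol at B3LYP-D3(BJ)/def2-TZVP and 27.2 kcal/mol at M06-2X/6-311+G(d,p).

That leaves the two sides of the step as separate molecules, the ring on the left and the pair on the right. The calculation gives a reaction energy of 24.7 kcal/mol at B3LYP-D3(BJ)/def2-SVP in the gas phase, in electronic energy, between the separate, relaxed molecules of the two sides. Next comes a reaction energy of 24.6 kcal/mol at B3LYP-D3(BJ)/6-31G(d)//B3LYP-D3(BJ)/def2-SVP in the gas phase, in electronic energy, between the separate, relaxed molecules of the two sides. I write down a reaction energy of 17.5 kcal/mol at B3LYP-D3(BJ)/def2-TZVP//B3LYP-D3(BJ)/def2-SVP in the gas phase, in electronic energy, between the separate, relaxed molecules of the two sides. I close with a reaction energy of 14.5 kcal/mol at M06-2X/6-311+G(d,p)//B3LYP-D3(BJ)/def2-SVP in the gas phase, in electronic energy, between the separate, relaxed molecules of the two sides.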